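How does this step run, starting from the drawn structures: `COC(OC)/[N:7]=[C:2](\C)[N-:4][N+:1]#[C:6]C>>COC(OC)[n:7]1[c:6](C)[n:1][n:4][c:2]1C`?

Start with the bonds. C6-N7 forms, and no bond is drawn as breaking. On the left C6-N1 is drawn triple, C2-N7 double and N4-C2 single; on the right each of these stands in the ring. The chain runs C6, N1, N4, C2, N7, so C6 and N7 are its two ends. N1 carries the formal positive charge and N4 the formal negative one. C6 and C2 each bear a methyl group, and N7 bears a carbon with two methoxy groups and one hydrogen. Each of these groups stays on its atom in the product, and no hydrogen moves between the two sides. The product ring as drawn has five atoms.

The step drawn here, read from left to right, is a ring closure of an N-imidoyl nitrile imine to a 4H-1,2,4-triazole.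

So let us put the open questions in a row. How far apart are C6 and N7 at the transition state? How much of the new bond exists there? What has happened by then to the bonds being redrawn? Where between reactant and product does the saddle point lie? Does charge pass from N7 toward C6 on the way there?

The optimised saddle point has a single imaginary frequency of 158i cm-1 and C6-N7 measuring 2.53 Å at the transition state. For scale, the finished ring has C6-N7 measuring 1.39 Å at the product end of the path. By bond order is meant the Wiberg bond order in the IAO basis, by charge the IAO charge, at B3LYP-D3(BJ)/def2-SVP. The calculation finds a C6-N7 bond order of 0.14 at the transition state, and C6-N7 has made 7% of its change in bond order. The redrawn bonds stand at a C6-N1 bond order of 2.32, an N4-C2 bond order of 1.19 and a C2-N7 bond order of 1.65. This is an early transition state, and the path runs in one stage.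

Now the charge question. The structures along the path carry N7 with a charge of -0.41 e at the reactant end of the path and N7 with a charge of -0.41 e at the transition state. At the other end of the forming bond they carry C6 with a charge of 0.10 e at the reactant end of the path and C6 with a charge of 0.16 e at the transition state.

How high is the climb to this saddle point, and where does the step end? The level is ωB97M-V/def2-TZVP//B3LYP-D3(BJ)/def2-SVP in the gas phase and the energies are given in electronic energy, unless something else is named; a barrier is counted from the reactant at its lowest located minimum. The step has a barrier in electronic energy above the reactant at its lowest located minimum at ωB97M-V/def2-TZVP//B3LYP-D3(BJ)/def2-SVP in the gas phase that comes to 2.2 kcal/mol. Does a continuum medium alter the climb? Going from the gas phase to the SMD (solvation model based on density) continuum model of toluene at B3LYP-D3(BJ)/def2-SVP, in electronic energy, raises the barrier, counted from the reactant at its lowest located minimum, by 1.3 kcal/mol. Going from the gas phase to the SMD (solvation model based on density) continuum model of acetonitrile at B3LYP-D3(BJ)/def2-SVP, in electronic energy, raises the barrier, counted from the reactant at its lowest located minimum, by 2.2 kcal/mol. The step ends with a reaction energy in electronic energy between the separate, relaxed molecules of the two sides at ωB97M-V/def2-TZVP//B3LYP-D3(BJ)/def2-SVP in the gas phase that comes to -59.7 kcal/mol.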